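What happens in this step, and how much does its barrier depend on the kind of calculation?

Start with what sits at the reacting atoms in `C=[CH:5]C.N[NH:1][CH:4]=O>>C=[C:5](C)[CH:4]=O.N[NH2:1]`. C5 is the middle carbon of propene: it bears a methyl group, a methylene end joined to it by a double bond, and H5. C4 is the formyl carbon of formyl hydrazide: it bears a doubly bonded oxygen, a hydrogen and N1, and N1 bears one hydrogen and an amino group. What changes in this step is this: a carbon-carbon bond forms, a hydrogen-nitrogen bond forms, a carbon-hydrogen bond breaks and a carbon-nitrogen bond breaks; the class of this step holds steps that start from two molecules, taken from a public data set and computed anew, that share one pattern of such changes with it. In the steps of one class the same bonds change and the same ones share an atom; the members have at most 10 non-hydrogen atoms.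

Now take the bonds by their labels. In propene C5-H5 breaks, and in the hydrazide N1-C4 breaks. C5-C4 forms between the two carbons, and H5-N1 forms between the hydrogen taken from propene and the nitrogen that gives up the formyl group. At the saddle point the reacting atoms C5, H5, N1 and C4 form a ring of four atoms. The two products are methacrolein, in which C5 now bears the formyl group where H5 stood, and hydrazine, in which N1 now bears the former H5 as its second hydrogen.

Counted from the separated molecules: electronic energies, gas phase, geometries from B3LYP-D3(BJ)/def2-SVP throughout. +4.9 kcal/mol: by so much this step's barrier moves from B3LYP-D3(BJ)/def2-SVP, 67.6 kcal/mol, to ωB97M-V/def2-TZVP, 72.5 kcal/mol. In its class, 130 steps computed alike, the same change comes to +4.6 kcal/mol in the median and to between +3.1 kcal/mol and +6.4 kcal/mol in eight of ten: this step lies inside that span. For a next step of this class computed alike, add the class's median to its barrier at B3LYP-D3(BJ)/def2-SVP and allow 1.8 kcal/mol either way for the barrier at ωB97M-V/def2-TZVP: the sum lay that near in eight of ten or more of the steps counted. With nothing added this step's barriers at B3LYP-D3(BJ)/def2-SVP and at ωB97M-V/def2-TZVP lie 4.9 kcal/mol apart; adding the median gives 72.2 kcal/mol and leaves 0.3 kcal/mol: within the allowance. The 130 steps counted include this step.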